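`C[C:5]1=[CH:7][CH:3](C)[CH:1]=[N:9]1`

The bonds that change lie among five atoms, C1, C3, C7, C5 and N9, and at the saddle point these reacting atoms form a ring of five. In the reactant `C[C:5]1=[CH:7][CH:3](C)[CH:1]=[N:9]1` C3 carries a methyl group and is joined to both C7 and C1, while N9 links C1 to the methyl-bearing C5. The product `C[C:5](=[N+:9]=[CH-:1])/[CH:7]=[CH:3]/C` is an open chain. The step `C[C:5]1=[CH:7][CH:3](C)[CH:1]=[N:9]1>>C[C:5](=[N+:9]=[CH-:1])/[CH:7]=[CH:3]/C` therefore consists of one cleavage and a reshuffling of the neighbouring bonds. C3-C1 breaks. C3-C7 rises to a double bond. C5-C7 drops to a single bond. C5-N9 rises to a double bond. As drawn, the product carries a formal positive charge on N9 and a formal negative charge on C1, which remains attached only to N9 and its hydrogen.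

The saddle point and the minima on both sides of it were optimised at B3LYP-D3(BJ)/def2-SVP; every other level enters as a single point on those geometries. What remains open is a matter of size. How high is the barrier to this ring opening, and how far does the value move when the level is changed? As a convention for what comes next, barriers are counted from the minimum at the reactant end of the path; unless something else is named they are given in electronic energy, in the gas phase, at B3LYP-D3(BJ)/def2-SVP.

For the cleavage itself, the calculation gives a barrier of 53.1 kcal/mol in electronic energy above the minimum at the reactant end of the path at B3LYP-D3(BJ)/def2-SVP in the gas phase. With the dispersion term left out, the calculation gives a barrier of 53.0 kcal/mol in electronic energy above the minimum at the reactant end of the path at B3LYP/def2-SVP//B3LYP-D3(BJ)/def2-SVP in the gas phase. The third level considered for this saddle point gives a barrier of 59.7 kcal/mol in electronic energy above the minimum at the reactant end of the path at ωB97M-V/def2-TZVP//B3LYP-D3(BJ)/def2-SVP in the gas phase.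

The reaction energies are taken in the same order of levels. The calculation gives a 40.2 kcal/mol reaction energy in electronic energy between the minima at the two ends of the path at B3LYP-D3(BJ)/def2-SVP in the gas phase. Next comes a 39.2 kcal/mol reaction energy in electronic energy between the minima at the two ends of the path at B3LYP/def2-SVP//B3LYP-D3(BJ)/def2-SVP in the gas phase. The calculation then gives a 49.2 kcal/mol reaction energy in electronic energy between the minima at the two ends of the path at ωB97M-V/def2-TZVP//B3LYP-D3(BJ)/def2-SVP in the gas phase.

There remain the shifts against the level of the geometries. As for the dispersion correction, at B3LYP-D3(BJ)/def2-SVP, in electronic energy, the D3(BJ) dispersion term moves the barrier, counted from the minimum at the reactant end of the path, by 0.1 kcal/mol, which counts as about the same. As for the third level, set against B3LYP-D3(BJ)/def2-SVP, ωB97M-V/def2-TZVP//B3LYP-D3(BJ)/def2-SVP raises the barrier, counted from the minimum at the reactant end of the path, by 6.6 kcal/mol, both in electronic energy in the gas phase.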